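`C[Si](C)(C)[C:9](=[CH2:5])[CH-:2][N+:1]#[C:4]C`

A trimethylsilyl group sits on C9, which is double-bonded to the methylene end C5. A methyl group sits on C4, which is triply bonded to N1. The reaction as drawn is `C[Si](C)(C)[C:9](=[CH2:5])[CH-:2][N+:1]#[C:4]C>>C[Si](C)(C)[C:9]1=[CH:2][N:1]=[C:4](C)[CH2:5]1`.

As drawn, from left to right, this step is a 1,5-electrocyclisation of a C-vinyl nitrile ylide.

What is the molecule on the left? It is an open chain with no ring, and it carries two formal charges, a negative one on C2 and a positive one on N1.

What is the molecule on the right? It is a single five-membered ring with one nitrogen atom in it, and it carries no formal charge.

Which bonds are new, and which are gone? C4-C5 is the one new bond, and it closes the ring. No bond is lost outright: each pair of atoms bonded on the left stays bonded on the right. C4-N1 drops to a double bond. C9-C5 drops to a single bond. C2-C9 rises to a double bond.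

What sits at the ends of the new bond? C5 bears two hydrogens, and C4 bears the methyl group. The trimethylsilyl group stands on neither end: its carbon, C9, is a neighbour of C5, and in the ring that carbon is one end of the double bond C2-C9.

Each reaction energy is the difference between the reactant and the product, each at its lowest located minimum: what the product side has, less what the reactant side has; energies, geometries and harmonic frequencies alike come from B3LYP-D3(BJ)/def2-SVP, gas phase; the class is one in which one molecule becomes another; 298.15 K, every species an ideal gas at 1 atm. The correction of this step is +2.2 kcal/mol: its reaction energy is -42.3 kcal/mol in electronic energy and -40.1 kcal/mol in free energy. The number of molecules stays the same, so translation and nearly all rotation carry over: the entropy term alone comes to +1.1 kcal/mol; zero-point energy and thermal enthalpy make up the other +1.1 kcal/mol of the correction. For the 14,077 computed steps of whatever class in which one molecule becomes another, the largest with 26 non-hydrogen atoms, the correction has a median of 0.0 kcal/mol, and four in five lie between -1.7 kcal/mol and +2.8 kcal/mol; without a class to go by, the estimate is the electronic reaction energy itself, give or take 2.8 kcal/mol. The 99 steps counted for this class have their median correction at +3.4 kcal/mol, and four in five of the corrections lie between +2.6 kcal/mol and +4.0 kcal/mol; the step told here stands under that range. For a further step of the class: add 3.4 kcal/mol to its electronic reaction energy to obtain the one in free energy; margin 0.8 kcal/mol, as far as that range reaches from the median; what the margin covers is the correction's spread, not the error of a reaction energy. This step by the coarser rule: -42.3 kcal/mol unchanged, against -40.1 kcal/mol from the calculation, a gap of 2.2 kcal/mol, inside that rule's margin of 2.8 kcal/mol. The class's rule, worked likewise: -42.3 kcal/mol plus 3.4 kcal/mol gives -38.9 kcal/mol, 1.2 kcal/mol from the computed -40.1 kcal/mol, outside the class's margin of 0.8 kcal/mol; the nearer estimate is the class's. On the same geometries the more reliable ωB97M-V/def2-TZVP gives this step an electronic reaction energy of -52.1 kcal/mol.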